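Let us put the reaction on the board: `n1c(n2c(cccc2)c1C(=O)N[C@H]1[C@@H]2[C@H]1C[N:4](CCCOC)C2)C(C)C.C[CH2:3][Br:5]>>COCCC[N@@+:4]1([CH2:3]C)C[C@@H]2[C@H](C1)[C@@H]2NC(=O)c1nc(C(C)C)n2ccccc12.[Br-:5]`. We begin with what surrounds the reacting atoms. N4 carries three carbons: two ring methylene groups and a chain of three methylene groups that ends in a methoxy group. The skeleton of the substrate is a five-membered ring fused to a three-membered ring. The three-membered ring has an amide group on the carbon that the two rings do not share, and that amide group leads on to a fused heterocycle with an isopropyl group. On the other partner, C3 is the methylene carbon of the bromoethane, bonded to a methyl group, two hydrogens and Br5.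

Now the bonds. N4-C3 forms and C3-Br5 breaks. In the product, N4 bears four carbons and a formal positive charge, and Br5 stands alone as bromide. As drawn, the step is a halide displacement at carbon by a tertiary amine.

Three things are open for us. How long are N4-C3 and C3-Br5 at the saddle point? How straight is the line through N4, C3 and Br5 there? And how high is that saddle point?

For scale, the computation gives C3-Br5 measuring 1.96 Å at the path's reactant end, and N4-C3 at 1.51 Å at the product end of the path. The saddle point shows 2.03 Å for N4-C3 and 2.49 Å for C3-Br5 in the transition structure. The three reacting atoms make an angle N4-C3-Br5 of 162° in the transition structure.

Lengths alone leave us asking how much of each bond is present. Wiberg bond orders and charges are from GFN2-xTB. In those terms the structure has a bond order of 0.33 for N4-C3 at the transition state and a bond order of 0.55 for C3-Br5. Next, the electrons: which partner hands charge to which? The substrate has given up charge at the transition state, and the bromoethane has taken up charge at the transition state.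

That leaves the height. The origin of structures and energies is a neural network potential named OrbMol v2. Barriers count from the complex of the two partners, as gas-phase free energy (low modes treated after Grimme, 298 K, 1 atm), unless said otherwise. The computation gives a barrier of 26.9 kcal/mol. A single initial conformer lies behind the barrier. The potential imitates ωB97M-V in def2-TZVPD.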